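The question is how high the barrier of the rearrangement of `[CH2:8]=[CH:3][CH2:1][O:9][c:6]1[cH:2][cH:7][cH:5]c(C(F)(F)C(F)(F)F)c1` into `C=CC[C@H]1C=CC(C(F)(F)C(F)(F)F)=CC1=O` is, and from what point it is counted.

O9 sits on the ring carbon C6 and carries the allyl chain, with C1 as the carbon bound to O9, C3 in the middle and C8 as the terminal methylene end. C2 is an unsubstituted ring carbon next to C6. The pentafluoroethyl group stands on a ring carbon bonded to C5, and one further ring carbon separates it from C6. In this Claisen rearrangement C2-C8 forms and O9-C1 breaks, while C6-O9 rises to a double bond. C1-C3 rises to a double bond and C3-C8 drops to a single bond. At the transition state six atoms, C2, C6, O9, C1, C3 and C8, form a ring, and its shape is a boat.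

The forecaster reasoned that the eclipsed atoms of a boat and the poorer overlap of its ends should cost more than the chair path of a simple allyl aryl ether. It argued that the pentafluoroethyl group should pull electron density from the ring and make C2 a weaker nucleophile, so the barrier should climb further. The forecaster reasoned that the dienone should lie above the ether, since the ring would give up its aromatic character. It expected the new carbon-oxygen double bond and the new carbon-carbon single bond to repay part of that loss.

From here on, barriers are counted from the reactant at its lowest located minimum; unless something else is named they are given in electronic energy, in the gas phase, at ωB97M-V/def2-TZVP//B3LYP-D3(BJ)/def2-SVP. At the saddle point the calculation arrives at a barrier in electronic energy above the reactant at its lowest located minimum at ωB97M-V/def2-TZVP//B3LYP-D3(BJ)/def2-SVP in the gas phase that comes to 45.6 kcal/mol. The blind forecast of 39.0 kcal/mol for the barrier in electronic energy above the reactant at its lowest located minimum at ωB97M-V/def2-TZVP//B3LYP-D3(BJ)/def2-SVP in the gas phase was 6.6 kcal/mol too low. For the overall step the calculation finds a reaction energy in electronic energy between the separate, relaxed molecules of the two sides at ωB97M-V/def2-TZVP//B3LYP-D3(BJ)/def2-SVP in the gas phase that comes to 11.4 kcal/mol. On that quantity, the blind forecast of 10.0 kcal/mol for the reaction energy in electronic energy between the separate, relaxed molecules of the two sides at ωB97M-V/def2-TZVP//B3LYP-D3(BJ)/def2-SVP in the gas phase was 1.4 kcal/mol too low, which counts as a hit.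

The path itself offers a second starting point, which gives a barrier in electronic energy above the minimum at the reactant end of the path at ωB97M-V/def2-TZVP//B3LYP-D3(BJ)/def2-SVP in the gas phase that comes to 45.0 kcal/mol.

That leaves the level of theory. Keeping the structures of the saddle point and of the minima on both sides as B3LYP-D3(BJ)/def2-SVP gave them, the barrier in electronic energy above the reactant at its lowest located minimum in the gas phase is 38.5 kcal/mol at B3LYP-D3(BJ)/def2-SVP, 40.2 kcal/mol at B3LYP/6-31G(d), 42.5 kcal/mol at PBE0-D3(BJ)/def2-SVP, 40.8 kcal/mol at PBE0-D3(BJ)/def2-TZVP and 45.6 kcal/mol at ωB97M-V/def2-TZVP. As a shift, set against B3LYP-D3(BJ)/def2-SVP, B3LYP/6-31G(d)//B3LYP-D3(BJ)/def2-SVP raises the barrier, counted from the reactant at its lowest located minimum, by 1.7 kcal/mol, both in electronic energy in the gas phase. In the same comparison, set against B3LYP-D3(BJ)/def2-SVP, PBE0-D3(BJ)/def2-SVP//B3LYP-D3(BJ)/def2-SVP raises the barrier, counted from the reactant at its lowest located minimum, by 4.0 kcal/mol, both in electronic energy in the gas phase. Finally, set against B3LYP-D3(BJ)/def2-SVP, PBE0-D3(BJ)/def2-TZVP//B3LYP-D3(BJ)/def2-SVP raises the barrier, counted from the reactant at its lowest located minimum, by 2.3 kcal/mol, both in electronic energy in the gas phase.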